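`C[C:5]([N+](=O)[O-])=[CH2:7].FC(F)(F)c1cccc([C:2](=[O:4])[O:10][OH:6])c1`

What does replacing the chloro group on C5 of the alkene by a nitro group do to the barrier of oxygen transfer from the peroxy acid, and what differs at the transition state? The nitro member is drawn as `C[C:5]([N+](=O)[O-])=[CH2:7].FC(F)(F)c1cccc([C:2](=[O:4])[O:10][OH:6])c1>>C[C@@:5]1([N+](=O)[O-])[CH2:7][O:6]1.FC(F)(F)c1cccc([C:2]([OH:4])=[O:10])c1`. In both members C5 carries a methyl group and the varied group and is doubly bonded to the methylene carbon C7; the chloro member pairs `[CH2:7]=[C:5](C)Cl` with the identical peroxy acid. The varied group stands directly on a reacting atom: C5-O6 forms, and on the neighbouring carbon C7-O6 forms, so an epoxide ring closes. The peroxy acid supplies O6, bonded to O10 and H6: O6-O10 breaks, O6-H6 breaks, and H6-O4 forms on the carbonyl oxygen.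

How high is the barrier in each member? How far has each of these bonds come at the transition state, and what charge sits on the reacting atoms?

For the energies, the level is ωB97M-V/def2-TZVP//B3LYP-D3(BJ)/def2-SVP in the gas phase and the energies are given in electronic energy, unless something else is named; a barrier is counted from the separated molecules. Going from the chloro member to the nitro member raises the barrier in electronic energy above the separated molecules at ωB97M-V/def2-TZVP//B3LYP-D3(BJ)/def2-SVP in the gas phase by 4.4 kcal/mol, from 24.0 kcal/mol to 28.4 kcal/mol.

For the structures of the saddle points, charges are IAO charges and bond orders are Wiberg bond orders in the IAO basis, at B3LYP-D3(BJ)/def2-SVP. In the calculation, the transition state is early in both members. The varied group stands on C5. How long is C5-O6 in each member? C5-O6 at the transition state of the chloro member, 2.25 Å, is longer than that bond at the transition state of the nitro member, 2.21 Å. What of C7-O6, on the neighbouring carbon? C7-O6 at the transition state of the chloro member, 1.94 Å, is longer than that bond at the transition state of the nitro member, 1.84 Å. Which of these two new bonds has come further within each member? At the transition state of the chloro member, C7-O6 is further along than C5-O6, and at the transition state of the nitro member, C5-O6 is less advanced than C7-O6.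

Then the hydrogen in transit from O6 to O4: H6-O4 at the transition state of the nitro member, 1.59 Å, is shorter than that bond at the transition state of the chloro member, 1.64 Å. The two breaking bonds come next, and here the two members are about the same in the O6-H6 distance, the O6-O10 distance, the charge on C5 and the charge on H6, all at the transition state. For the peroxide bond within each member, at the transition state of the chloro member, O6-H6 is less advanced than O6-O10, and at the transition state of the nitro member, O6-H6 is less advanced than O6-O10.

Where does the step end? The reaction energy in electronic energy between the separate, relaxed molecules of the two sides at ωB97M-V/def2-TZVP//B3LYP-D3(BJ)/def2-SVP in the gas phase for the chloro member, -51.4 kcal/mol, and that for the nitro member, -50.7 kcal/mol, are about the same.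

Now the charges on the oxygens taking part. The charge on O6 at the transition state of the chloro member, -0.37 e, is more negative than that at the transition state of the nitro member, -0.34 e, and the charge on O10 at the transition state of the chloro member, -0.35 e, is more negative than that at the transition state of the nitro member, -0.32 e. At the carbonyl oxygen, the charge on O4 at the transition state of the nitro member, -0.48 e, is more positive than that at the transition state of the chloro member, -0.51 e. At the methylene carbon, the charge on C7 at the transition state of the nitro member, -0.14 e, is more positive than that at the transition state of the chloro member, -0.19 e.

Does the charge on C7 go along with the barrier in this pair?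

In this pair the lower barrier in electronic energy above the separated molecules at ωB97M-V/def2-TZVP//B3LYP-D3(BJ)/def2-SVP in the gas phase goes with the more negative charge on C7 at the transition state.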